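`O=CC[S:7][O:4][CH2:6][C:1]#[CH:8]`

The ring in which the bonds change has five atoms, S7, O4, C6, C1 and C8, in the reaction `O=CC[S:7][O:4][CH2:6][C:1]#[CH:8]>>O=CC[S@@:7]([CH:8]=[C:1]=[CH2:6])=[O:4]`. The starting molecule is an open chain with a sulfur-oxygen single bond near its middle. On the oxygen side, O4 is joined to the methylene carbon C6, and C6 to C1, which is triple-bonded to the terminal carbon C8, a carbon bearing one hydrogen. On the other side, S7 carries a methylene group, and that group bears an aldehyde group. In the reaction, C8-S7 forms and closes the ring across its open side, while C6-O4 breaks on the opposite side. O4-S7 rises to a double bond. C8-C1 drops to a double bond and C1-C6 rises to a double bond. In the product, S7 bears a doubly bonded O4 and an allene chain attached through C8, with C6 as the methylene end of that chain.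

For this reaction's class there is a card (a summary in numbers, counted over reactions of one class), made from 38 reactions that we computed ourselves; as drawn, each is a [2,3]-sigmatropic rearrangement of a propargylic sulfenate to an allenyl sulfoxide; they all start from a prop-2-ynyl sulfenate whose sulfur stands on a CH2 group. All energies here are electronic, at ωB97M-V/def2-TZVP//B3LYP-D3(BJ)/def2-SVP in the gas phase, and a barrier is measured from the minimum at the reactant end of the path. Half of the card's barriers lie under 23.1 kcal/mol, half over it; the middle eight tenths reach from 22.3 kcal/mol to 24.0 kcal/mol. With each member left out in turn, the median of the others misses its barrier by 0.5 kcal/mol on the mean and comes within two kcal/mol for 100% of them. The other members' median gives this reaction 23.1 kcal/mol. Computed, this reaction's barrier comes to 23.6 kcal/mol. Among the card's barriers this one lies inside the span that holds eight of ten. At 0.5 kcal/mol too low, the estimate's miss is about as large as the card's mean error of 0.5 kcal/mol. At the saddle point, in eight of ten of the card's reactions C8-S7 measures between 2.27 Å and 2.37 Å; the card's estimate is 2.31 Å, the calculated length 2.35 Å; in eight of ten of the card's reactions C6-O4 measures between 1.83 Å and 1.94 Å; the card's estimate is 1.87 Å, the calculated length 1.94 Å.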